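`CCC[C-:10]([N+:2](C)=[CH2:8])[CH:1]=[C:7](C)[CH3:5]`

The bond to be made is H5-C8 and the bond to be broken is H5-C5, in the reaction `CCC[C-:10]([N+:2](C)=[CH2:8])[CH:1]=[C:7](C)[CH3:5]>>CCC/[C:10]([N:2](C)[CH3:8])=[CH:1]/[C:7](C)=[CH2:5]`. As drawn, from left to right, this step is a [1,6] shift of hydrogen from a methyl group, cis to the dipole on the far carbon of the vinyl group, to the methylene end of a vinyl azomethine ylide, giving an N-methyl-1-aminodiene. The reactant carries formal charges on two adjacent atoms, positive on N2 and negative on C10. N2 bears a methyl group, a single bond to C10 and a double bond to the methylene carbon C8, the atom that receives H5. C10 bears a propyl group and the vinyl carbon C1, a methine carbon with a double bond to C7. C7 bears two methyl groups, and one of them is C5, the carbon that gives up H5. In the same step, N2-C8 drops to a single bond, C1-C10 rises to a double bond, C7-C1 drops to a single bond and C5-C7 rises to a double bond. The product bears no formal charges; C8 is now a methyl carbon, N2 an amine nitrogen with two methyl groups, and C5 the methylene end of a diene that runs from C10 to C5. Measured from the reactant at its lowest located minimum, the two barriers share one level, B3LYP-D3(BJ)/def2-SVP in the gas phase, which also gave geometries and harmonic frequencies; in this class one molecule passes through the saddle point. A barrier with zero-point energy is the electronic barrier plus the change in the energy that vibrations retain at absolute zero. This step shows 5.9 kcal/mol as electronic barrier and 3.7 kcal/mol with zero-point energy, hence a correction of -2.2 kcal/mol. Over 127 counted steps of the class: a median correction of -1.6 kcal/mol, -2.1 kcal/mol to -1.2 kcal/mol for four in five; this step's correction lies under that range. With only the electronic barrier of a further step in hand: take off 1.6 kcal/mol, keep 0.5 kcal/mol as margin; at least four of five counted steps lay inside. 5.9 kcal/mol less 1.6 kcal/mol leaves 4.3 kcal/mol; computed: 3.7 kcal/mol; the gap, 0.6 kcal/mol, lies outside the margin.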